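Groups at the reacting atoms first, straight from the drawing: `[N-:8]=[N+:3]=[O:9].COC(=O)c1ccc([C:5]#[C:6]C)cc1>>COC(=O)c1ccc(-[c:5]2[n:8][n:3][o:9][c:6]2C)cc1`. As drawn, from left to right, this step is a 1,3-dipolar cycloaddition of nitrous oxide to an alkyne. On the left, nitrous oxide is three atoms in a row, with N3 in the middle. N8 is the terminal nitrogen, drawn with the formal minus charge and a double bond to N3. N3 carries the formal plus charge and a second double bond, to O9. N8 and O9 bear no substituent: each is bonded to N3 alone. The other molecule on the left is an internal alkyne, with C5 and C6 joined by the triple bond. C5 carries a benzene ring, and that ring has a methyl ester group at the position para to C5. C6 carries a methyl group. The right side is one molecule holding every atom of both partners. Two bonds form: O9-C6, which puts the oxygen on the methyl-bearing carbon, and N8-C5, which puts the terminal nitrogen on the carbon holding the benzene ring. They close a five-membered ring running C5, N8, N3, O9, C6 and back to C5. What is gone is multiplicity as drawn, and no connection between atoms: the triple bond C5-C6 and the double bonds O9-N3 and N3-N8 of the left side are ring bonds on the right. The formal charges on N3 and N8 are gone as well, and the product is drawn with none. A reaction energy is the difference between the separate, relaxed molecules of the two sides; the two levels differ in how the energy is computed, not in the structures: the geometries are those of B3LYP-D3(BJ)/def2-SVP; all energies are electronic energies in the gas phase. From B3LYP-D3(BJ)/def2-SVP to B3LYP-D3(BJ)/def2-TZVP this step's reaction energy goes from -44.0 kcal/mol to -38.3 kcal/mol; that is a shift of +5.7 kcal/mol. Over 119 counted steps of this class, the same change of level shifts the reaction energy by +5.8 kcal/mol in the median, by +5.3 kcal/mol to +6.3 kcal/mol in eight of ten; this step is among those counted and lies inside that span. For a further step in this class, the reaction energy at B3LYP-D3(BJ)/def2-TZVP is estimated as the one at B3LYP-D3(BJ)/def2-SVP plus 5.8 kcal/mol, usually to within 0.5 kcal/mol (how far that span reaches from its median); it is the shift's spread that the margin measures: how near either level comes to the true value is another matter. Applied to this step, the rule turns -44.0 kcal/mol into -38.2 kcal/mol (plus 5.8 kcal/mol), where B3LYP-D3(BJ)/def2-TZVP gives -38.3 kcal/mol, a gap of 0.1 kcal/mol, inside the margin; without the median shift the two values lie 5.7 kcal/mol apart.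

How often such an estimate holds was counted on some computed cases of the class; for further cases it may hold less often.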